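`N#C[C:4](=[CH2:5])[CH-:2][N+:6]#[C:8]c1cccc(Cl)c1`

Bonds to make: one, C8-C5, in the step `N#C[C:4](=[CH2:5])[CH-:2][N+:6]#[C:8]c1cccc(Cl)c1>>N#C[C:4]1=[CH:2][N:6]=[C:8](c2cccc(Cl)c2)[CH2:5]1`. Bonds to break: none, as drawn. The drawing also shows other bonds among the same five atoms changing type, so write those out too. C2-C4 is single on the left and rises to a double bond on the right. C4-C5 is double on the left and drops to a single bond. C8-N6 is drawn triple on the left and double on the right. C2-N6 is drawn single on both sides, so the drawing says nothing on it.

Now, who sits where. The reactant `[CH2:5]=[C:4](C#N)[CH-:2][N+:6]#[C:8]c1cccc(Cl)c1` has a formal plus on N6 and a formal minus on C2, which carries one hydrogen. C8 bears the meta-chlorophenyl ring, C4 bears the cyano group, and C5 is the methylene end of the C4-C5 double bond. Reading along the chain gives C5, C4, C2, N6, C8, and the new bond ties its two ends to each other. The product `N#CC1=CN=C(c2cccc(Cl)c2)C1` has no formal charges and holds a five-membered ring with one nitrogen in it; the cyano group and the chlorophenyl ring stay on as substituents.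

The step drawn here, read from left to right, is a 1,5-electrocyclisation of a C-vinyl nitrile ylide.

Conventions for these notes: the setting, unless another is named: electronic energy, B3LYP-D3(BJ)/def2-SVP, the gas phase, with a barrier measured from the minimum at the reactant end of the path. Also, bond orders are Wiberg bond orders in the IAO basis and charges are IAO charges.

Start the walk along the path at the two atoms of the new bond, C8 and C5. The point at 25% of the stretch of the path in which the bonds change has an electronic energy at B3LYP-D3(BJ)/def2-SVP in the gas phase of 10.6 kcal/mol above the minimum at the reactant end of the path, with 2.50 Å for C8-C5 (bond order 0.28). Where along this stretch does the transition state sit? The transition state is reached at 29% of the stretch of the path in which the bonds change. How high does the reaction have to go to get there? The calculation finds a barrier that comes to 10.7 kcal/mol above the minimum at the reactant end of the path, in electronic energy at B3LYP-D3(BJ)/def2-SVP in the gas phase. Beside it stands a barrier that comes to 8.7 kcal/mol above the minimum at the reactant end of the path, in electronic energy at ωB97M-V/def2-TZVP//B3LYP-D3(BJ)/def2-SVP in the gas phase. Is the transition state early or late, going by the new bond C8-C5? Early or late is judged here by the bond order: the forming bond has come 24% of its way at the transition state (early under 40%, late over 60%), which makes it early; the place on the way, in per cent of the stretch, is a second measure. The path has a single stage. Where on the stretch does C8-C5 get to the midpoint of its change? C8-C5 reaches half of its change at 48% of the stretch of the path in which the bonds change.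

C8 and C5 again, at the far side of the stretch. The point at 98% of the stretch of the path in which the bonds change has an electronic energy at B3LYP-D3(BJ)/def2-SVP in the gas phase of 29.7 kcal/mol below the minimum at the reactant end of the path, with 1.66 Å for C8-C5 (bond order 0.96). The point at 98% of that stretch is not the path's end: its energy stands 16.9 kcal/mol above the minimum at the product end of the path. The step comes out at a -46.6 kcal/mol reaction energy between the minima at the two ends of the path, in electronic energy at B3LYP-D3(BJ)/def2-SVP in the gas phase. B3LYP-D3(BJ)/def2-SVP puts this step's reaction energy too high: on the same geometries ωB97M-V/def2-TZVP gives -53.7 kcal/mol.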